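On the alkene `C[Si](C)(C)O[CH:8]=[CH2:3]`, C8 carries one hydrogen and an oxygen that bears a trimethylsilyl group, while its double-bond partner C3 is a methylene end. Nitrous oxide, `[N-:1]=[N+:2]=[O:7]`, is a chain of three atoms, N1, N2 and O7, drawn with a negative formal charge on N1, a positive formal charge on N2 and a double bond on each side of N2. The step as drawn is `[N-:1]=[N+:2]=[O:7].C[Si](C)(C)O[CH:8]=[CH2:3]>>C[Si](C)(C)O[C@@H:8]1[O:7][N:2]=[N:1][CH2:3]1`. The step drawn here, read from left to right, is a 1,3-dipolar cycloaddition of nitrous oxide to an alkene. The two ends of the chain, N1 and O7, are the atoms that bond to the alkene. Two bonds form: O7-C8 joins the oxygen end to the carbon bearing the silylated oxygen, and N1-C3 joins the nitrogen end to the methylene end. In the same step, O7-N2 drops to a single bond and C8-C3 drops to a single bond. The product, `C[Si](C)(C)O[C@@H:8]1[O:7][N:2]=[N:1][CH2:3]1`, is one neutral molecule with a ring of five atoms, in the sequence C8, O7, N2, N1, C3, and a double bond between its two nitrogens. Its C8 carries one hydrogen and two oxygens, O7 in the ring and the silylated oxygen outside it, and is drawn as a stereocentre of one defined configuration. The comparison is of electronic energies in the gas phase; reaction energies are differences between the separate, relaxed molecules of the two sides; one set of geometries, optimised at B3LYP-D3(BJ)/def2-SVP, serves both levels. For this step the calculation gives a reaction energy of -12.5 kcal/mol at B3LYP-D3(BJ)/def2-SVP and of -17.5 kcal/mol at ωB97M-V/def2-TZVP, a shift of -5.0 kcal/mol. Within the class, over 152 counted steps, the median shift is -5.0 kcal/mol, with eight of ten between -6.2 kcal/mol and -3.9 kcal/mol; this step is among those counted and lies inside that span. On a further step of the class, the class's rule gives its reaction energy at ωB97M-V/def2-TZVP as the one at B3LYP-D3(BJ)/def2-SVP less 5.0 kcal/mol; the margin is 1.2 kcal/mol, that span's farthest reach from its median; what the margin covers is the shift's spread among the counted steps, not the error of either level. Worked on this step, -12.5 kcal/mol less 5.0 kcal/mol makes -17.5 kcal/mol: the value at ωB97M-V/def2-TZVP, to the tenth.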